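What barrier does the step `CC[C:4](C)=[N+:2]=[N-:7].CC(=O)[C:9]#[CH:8]>>CC[C@@:4]1(C)[N:2]=[N:7][C:9](C(C)=O)=[CH:8]1` have, and how much does that barrier depend on the way it is calculated?

The bonds to be made are C4-C8 and N7-C9. Nothing has to be broken outright: C4-N2 drops to a single bond and C8-C9 drops to a double bond, while N2-N7 is drawn as a double bond on both sides of the arrow. As drawn, from left to right, this step is a 1,3-dipolar cycloaddition of a diazo compound to an alkyne.

Take the diazo compound on the left of the arrow. Its chain of three reacting atoms runs C4, N2, N7. C4 carries no hydrogen: it bears a methyl group and an ethyl group and is joined to N2 by a double bond. N2 carries the formal positive charge, and N7, the terminal nitrogen, carries the formal negative charge.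

The alkyne brings two reacting carbons. C8 is its terminal carbon and carries one hydrogen. C9 is the inner alkyne carbon and bears an acetyl group, attached through the carbonyl carbon.

Now pair the ends. C4, the carbon end of the diazo compound, is joined to C8, the alkyne end with the hydrogen. N7, the nitrogen end, is joined to C9, the alkyne end with the acetyl group. No atom is lost, and both molecules stay whole within one product.

That product is a neutral five-membered ring with no formal charges. C4 now bears the methyl group, the ethyl group, N2 and C8, and is drawn as a stereocentre with one configuration.

Counted from the complex of the two partners: electronic energies, gas phase, geometries from B3LYP-D3(BJ)/def2-SVP throughout. The two molecules first bind to a complex that lies 7.7 kcal/mol below them at B3LYP-D3(BJ)/def2-SVP; from the separated molecules the saddle point stands at 1.2 kcal/mol: the barriers here count from the complex, where the climb starts. The depth of the complex is no sharp number here: in a double-zeta basis close partners borrow each other's basis functions, and that lowers both the complex and the transition state by a few kcal/mol against the separated molecules. The barrier of this step: 8.9 kcal/mol at B3LYP-D3(BJ)/def2-SVP; 10.2 kcal/mol at ωB97M-V/def2-TZVP; the move, +1.3 kcal/mol. In its class, 248 steps computed alike, the same change comes to +1.9 kcal/mol in the median and to between +0.7 kcal/mol and +3.3 kcal/mol in eight of ten: this step lies inside that span. A next step of this class computed alike: its barrier at B3LYP-D3(BJ)/def2-SVP plus the class's median, give or take 1.4 kcal/mol, is what to expect at ωB97M-V/def2-TZVP: it held in eight of ten or more of these steps. For this step too the sum came within the allowance: 10.8 kcal/mol, 0.6 kcal/mol from its barrier at ωB97M-V/def2-TZVP; without the median added the miss is 1.3 kcal/mol; this step is itself among the 248 steps counted.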